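We put the reaction on the board: `C[C:6]1([CH2:4]O)[C:9](=O)[NH:3]1>>C[C:6](=[C:9]=O)[NH:3][CH2:4]O`. The forecaster thought that a three-membered lactam was springing open while the hydroxymethyl group walked from carbon to nitrogen.

Let us first read the drawing with care. C6, N3 and C9 make up the three-membered ring, and C9 carries the carbonyl oxygen. C6 also bears a methyl group and the hydroxymethyl carbon C4. On the right of the arrow, C4 sits on N3 and C6 keeps its methyl group and its bond to N3. The chain from C6 through C9 now ends in the oxygen as a cumulated unit. So C4-N3 forms, C6-C4 and N3-C9 break, and C6-C9 rises to a double bond.

The forecaster pictured a concerted ring opening coupled to a shift of a saturated carbon from C6 to N3. It reasoned that opening the small ring would pay for part of the rearrangement. The forecaster argued that breaking a carbon-carbon bond and a ring bond while making a carbon-nitrogen bond in one step would be a demanding reorganisation of the electrons. The barrier was expected to come from the balance of those two. For the geometry one would expect a bridged arrangement with C4 roughly midway between C6 and N3. The forming bond should still be long and the breaking bond should be stretched. The forecaster concluded that the transition state should be central since C4 would sit midway and the ring bond would be partly gone.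

Now we turn to the calculation, and we need a convention on the board: energies are given in electronic energy at M06-2X/def2-TZVP//B3LYP-D3(BJ)/def2-SVP in the gas phase, unless something else is named, and a barrier is counted from the minimum at the reactant end of the path. Between the two drawings lies a reaction energy in electronic energy between the minima at the two ends of the path at M06-2X/def2-TZVP//B3LYP-D3(BJ)/def2-SVP in the gas phase that comes to -1.2 kcal/mol.

And how high is the climb? With the saddle point and the minima on both sides kept as optimised at B3LYP-D3(BJ)/def2-SVP, the barrier in electronic energy above the minimum at the reactant end of the path in the gas phase comes to 89.3 kcal/mol at B3LYP-D3(BJ)/def2-SVP, 90.0 kcal/mol at ωB97M-V/def2-TZVP and 92.0 kcal/mol at M06-2X/def2-TZVP. The blind forecast of 45.0 kcal/mol for the barrier in electronic energy above the minimum at the reactant end of the path at M06-2X/def2-TZVP//B3LYP-D3(BJ)/def2-SVP in the gas phase was 47.0 kcal/mol too low.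

Let us follow the carbon that travels. On the bond it leaves, we find C6-C4 measuring 1.52 Å at the reactant end of the path and then C6-C4 measuring 2.10 Å at the transition state. The forecast of 2.00 Å for C6-C4 was 0.10 Å too short, which counts as a hit.

On the side of its new partner, the path ends with C4-N3 measuring 1.44 Å at the product end of the path, and the saddle point has C4-N3 measuring 1.95 Å at the transition state. As for this bond, the forecast of 2.10 Å for C4-N3 was 0.15 Å too long, which counts as a hit.

The ring bond to the carbonyl carbon shows N3-C9 measuring 1.36 Å at the reactant end of the path and N3-C9 measuring 1.42 Å at the transition state.

What motion carries the molecule across the saddle point? The calculation gives a single imaginary frequency of 651i cm-1. C6-C4 makes up 58% of the stretching of the three forming and breaking bonds in the imaginary mode, C4-N3 makes up 34% of the stretching of the three forming and breaking bonds in the imaginary mode, and N3-C9 makes up 7% of the stretching of the three forming and breaking bonds in the imaginary mode.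

Now the electrons come onto the board, with one definition: the charges are IAO charges and the bond orders are of Wiberg's kind, in the IAO basis, at B3LYP-D3(BJ)/def2-SVP. At the saddle point we read a C4-N3 bond order of 0.41 at the transition state, a C6-C4 bond order of 0.36 and an N3-C9 bond order of 0.97. The carbon pair of the cumulated unit has a C6-C9 bond order of 1.14. On the travelling carbon we see -0.03 e on C4 at the reactant end of the path and then 0.10 e on C4 at the transition state. The carbon it departs from has 0.05 e on C6 at the reactant end of the path and then -0.18 e on C6 at the transition state.

How far has each bond come? C6-C4 stands at 63% of its change in bond order, C4-N3 stands at 39% of its change in bond order, and N3-C9 stands at 16% of its change in bond order. The three forming and breaking bonds have made 39% of their change in bond order on average. The optimised structure carries a synchronicity of 0.70 at the transition state. The path runs in one stage. For the sequence, along the path C6-C4 changes before N3-C9, and along the path C4-N3 changes before N3-C9.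

Where on the path, then, does the saddle point stand? The blind forecast that the transition state would be central does not hold: this is an early transition state.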